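`O=c1[nH]c(/C=C/c2ccc([CH:3]=[O:6])cc2)nc2ccccc12.[RuH:1]<-1<-2<-3<-4<-5<-6([N](CC[NH2:4]6)S(=O)(c6ccc(C)cc6)=O)<-[cH]6[c]1(C)[cH]5[c]4([cH]3[c]26C)C`

Next to the metal Ru1 sit the hydride H1 and the nitrogen N4 with its hydrogen H4, while the partner is an aldehyde on a styrylquinazolinone, with carbon C3 and oxygen O6: `O=c1[nH]c(/C=C/c2ccc([CH:3]=[O:6])cc2)nc2ccccc12.[RuH:1]<-1<-2<-3<-4<-5<-6([N](CC[NH2:4]6)S(=O)(c6ccc(C)cc6)=O)<-[cH]6[c]1(C)[cH]5[c]4([cH]3[c]26C)C>>O=c1[nH]c(/C=C/c2ccc([CH2:3][OH:6])cc2)nc2ccccc12.[Ru:1]<-1<-2<-3<-4<-56([NH:4]CC[N]6S(=O)(c6ccc(cc6)C)=O)<-[c]6(C)[cH]5[c]1(C)[cH]4[c]3(C)[cH]26`. What happens here is the reduction of a carbonyl group by a ruthenium hydride and the amine bound beside it. At the start Ru1 bears mesitylene and a tosylated ethylenediamine. Geometries and energies are those of a neural network potential, OrbMol v2. An arrow in the drawing marks a ligand atom that lends electrons to the metal, and arrows from neighbouring carbons stand for one side-on hold. At the start and at the end the two molecules lie together as one complex. As the drawing has it, C3-H1 and O6-H4 form while Ru1-H1 and N4-H4 break. The aromatic ring on C3 faces the ring ligand of Ru1, and the opposite arrangement was not computed.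

The forecaster was given the drawing, the kind of step, the method and a note on the starting form, but no number. The forecaster reasoned that both hydrogens would move in one concerted but uneven step through a ring, with H1 reaching C3 first and H4 following to O6 along a hydrogen bond already in place. It judged the aldehyde carbon open and electrophilic, and it expected an early saddle point with little reorganisation. It weighed the tosyl group as a pull on the metal that dulled the hydride a little yet sharpened the acidity of H4. It expected the aromatic ring on C3 to make a contact with the mesitylene at both the start and the saddle point, shaping the geometry, and it gave the distant quinazolinone arm a small helping role. Counting from a bound, hydrogen-bonded minimum in the gas phase, with no charges pulled apart, it judged the barrier low. It reasoned that the lost carbonyl and the electron-poor metal were offset by donation from the amido nitrogen and by the alcohol staying hydrogen-bonded, and it expected a slightly exothermic step. At the transition state it expected C3-H1 still long and Ru1-H1 only modestly stretched.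

Turn now to the calculation. At the transition state the hydride lies nearer to carbon than to the metal but still bridges both, and the proton is on the move. C3-H1 is 1.22 Å at the top, and Ru1-H1 is 1.94 Å at the top. On C3-H1 at the saddle point the forecaster said 1.60 Å, which is 0.38 Å too long, and the guess of 1.72 Å for Ru1-H1 at the transition state was 0.22 Å too short. O6-H4 reads 1.34 Å at the top, and N4-H4 measures 1.16 Å at the top. O6-C3 reads 1.32 Å at the top, and Ru1-N4 is 2.08 Å at the top. At the top the angle Ru1-H1-C3 comes to 147°, and the angle N4-H4-O6 is 167° at the top. No bond lengths are given for the start and the end, as too few were checked.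

OrbMol v2 approximates ωB97M-V/def2-TZVPD; a small network taught at that level on like steps corrected its electronic energies. The electronic energies include no zero-point energy, while a hydrogen moves in this step. Gas-phase electronic energy is meant, measured from the starting form. The path demands a climb of 14.0 kcal/mol to the saddle point. The barrier is counted from a single arrangement and conformer of the partners, and a lower one is not ruled out. For the barrier the guess came to 7.0 kcal/mol, 7.0 kcal/mol too low. The end lies 1.8 kcal/mol above the start, which leaves a return barrier of 12.2 kcal/mol. On the end minus the start the forecaster named -3.0 kcal/mol, which is 4.8 kcal/mol too low. A stop on the way, at an ion pair in which only the hydride has moved, is not ruled out by this method, and it would mean a second saddle point. Just this step of the cycle was computed.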